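Let us put the reaction as drawn on the board, `COc1cccc([C@@:5]2(C)[CH2:8][N:3](C)[C:7]2=O)c1>>COc1cccc([C:5](C)=[CH2:8])c1.C[N:3]=[C:7]=O`, and begin with the bonds. C5-C7 has to break, and C8-N3 has to break. Both belong to the four-membered ring of C5, C8, N3 and C7 on the left. On the right, C5-C8 rises to a double bond and N3-C7 rises to a double bond. C5 carries a methyl group and the aryl ring with its methoxy group, C8 is a methylene carbon, N3 carries a methyl group, and C7 is the carbonyl carbon. One molecule on the left becomes two on the right. The step drawn here, read from left to right, is a [2+2] cycloreversion of a beta-lactam to an alkene and an isocyanate.

We optimise the saddle point and the minima on both sides at B3LYP-D3(BJ)/def2-SVP. Every other level on our board is a single point on those geometries. What is open? How high is the saddle point above the reactant, and how far does that number differ from level to level? And what does the balance between the two sides come to at each level?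

The setting, unless another is named: electronic energy, B3LYP-D3(BJ)/def2-SVP, the gas phase, with a barrier measured from the reactant at its lowest located minimum.

We take the shifts before the barriers, going through the names in order: one functional with two basis sets, then a second functional with two basis sets. Here is the first of the four. In electronic energy in the gas phase, the change from B3LYP-D3(BJ)/def2-SVP to B3LYP/6-31G(d)//B3LYP-D3(BJ)/def2-SVP lowers the barrier, counted from the reactant at its lowest located minimum, by 2.3 kcal/mol. The second of the four has the basis set of the geometry's own level. In electronic energy in the gas phase, the change from B3LYP-D3(BJ)/def2-SVP to B3LYP/def2-SVP//B3LYP-D3(BJ)/def2-SVP moves the barrier, counted from the reactant at its lowest located minimum, by 0.2 kcal/mol: the two values count as about the same. The third brings in the second functional on that same basis set. In electronic energy in the gas phase, the change from B3LYP-D3(BJ)/def2-SVP to ωB97X-D/def2-SVP//B3LYP-D3(BJ)/def2-SVP raises the barrier, counted from the reactant at its lowest located minimum, by 9.5 kcal/mol. The fourth keeps that functional and takes another basis set. In electronic energy in the gas phase, the change from B3LYP-D3(BJ)/def2-SVP to ωB97X-D/def2-TZVP//B3LYP-D3(BJ)/def2-SVP raises the barrier, counted from the reactant at its lowest located minimum, by 4.2 kcal/mol.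

Now the barriers themselves, with the geometry's own level at the head and the others in the same order. With the saddle point and the minima on both sides kept as optimised at B3LYP-D3(BJ)/def2-SVP, the barrier in electronic energy above the reactant at its lowest located minimum in the gas phase comes to 59.3 kcal/mol at B3LYP-D3(BJ)/def2-SVP, 57.0 kcal/mol at B3LYP/6-31G(d), 59.5 kcal/mol at B3LYP/def2-SVP, 68.8 kcal/mol at ωB97X-D/def2-SVP and 63.5 kcal/mol at ωB97X-D/def2-TZVP.

Next comes the balance between the two sides, the alkene and the isocyanate against the beta-lactam, in that order of levels again. At the head of the list stands a reaction energy of 17.8 kcal/mol at B3LYP-D3(BJ)/def2-SVP in the gas phase, in electronic energy, between the separate, relaxed molecules of the two sides. Then we write a reaction energy of 11.4 kcal/mol at B3LYP/6-31G(d)//B3LYP-D3(BJ)/def2-SVP in the gas phase, in electronic energy, between the separate, relaxed molecules of the two sides. Beside it goes a reaction energy of 11.3 kcal/mol at B3LYP/def2-SVP//B3LYP-D3(BJ)/def2-SVP in the gas phase, in electronic energy, between the separate, relaxed molecules of the two sides. The third entry of the four is a reaction energy of 24.5 kcal/mol at ωB97X-D/def2-SVP//B3LYP-D3(BJ)/def2-SVP in the gas phase, in electronic energy, between the separate, relaxed molecules of the two sides. The fourth entry is a reaction energy of 17.5 kcal/mol at ωB97X-D/def2-TZVP//B3LYP-D3(BJ)/def2-SVP in the gas phase, in electronic energy, between the separate, relaxed molecules of the two sides.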